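Let us put the step on the board and think with the forecaster, who saw only the structures: `O([C@H]1CC[C@H]([N:5]([C@@H](C)C(O)=O)CCC[CH2:4][Br:2])[C@@H](O1)C)CC#Cc1c2ccccc2oc1-c1ccccc1>>C(c1c(oc2ccccc12)-c1ccccc1)#CCO[C@@H]1O[C@@H](C)[C@H](CC1)[N+:5]1([CH2:4]CCC1)[C@H](C(=O)O)C.[Br-:2]`.

The forecaster pictured the lone pair of N5 attacking C4 from the back and bromide leaving. As drawn, the step is a cyclisation in which an amine expels bromide from its own chain. The forecaster reasoned that a neutral molecule would become two opposite charges in the gas phase. The forecaster concluded that the transition state should carry substantial charge separation and should cost dearly.

Let us weigh what the forecaster set against that cost. The five-membered ring closure was thought to be favourable, with few rotors frozen. Forming a quaternary centre at a nitrogen with two branched neighbours should raise the barrier. The acid group should also trim the nucleophilicity of N5 slightly. The forecaster expected the acidic hydrogen of that group to reach the departing bromine and to offset much of this cost. The remote groups on the far side of the molecule should matter little. From this balance the forecaster inferred one figure for the barrier.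

We follow the forecaster to the two changing bonds. The forecaster thought that the contact to bromine would help C4-Br2 to stretch. The forecaster expected N5-C4 to be fairly advanced but long, since the groups on nitrogen would resist full contraction.

Let us turn to the calculation. Both energies and geometries were produced by a neural network potential, OrbMol v2. Counting starts at the path's first minimum, in gas-phase free energy (Grimme's treatment of low modes, 1 atm and 298 K).

We take the energies now, and we find a 15.1 kcal/mol reaction energy from the first minimum to the last, the products staying together as an ion pair. How high is the climb itself? The computation gives a barrier that comes to 32.0 kcal/mol. The blind guess of 27.0 kcal/mol for the barrier ended up 5.0 kcal/mol too low. A single initial conformer stands behind the barrier.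

Now we look at the two changing bonds. Wiberg bond orders stem from GFN2-xTB. How far have they come? The two bonds carry a bond order of 0.38 for N5-C4 at the saddle point and a bond order of 0.49 for C4-Br2.

The lengths are the remaining question, and we take the bond to bromine next, with a C4-Br2 distance of 1.95 Å at the start of the path. Beside it we set C4-Br2 at 2.58 Å at the saddle. The guess of 2.55 Å for C4-Br2 came out 0.03 Å too short. For the bond to nitrogen we read N5-C4 at 1.55 Å at the path's product end, beside an N5-C4 length of 1.99 Å in the transition state. The forecast of 2.05 Å for N5-C4 lay 0.06 Å too long. The potential approximates ωB97M-V with def2-TZVPD. The reaction energy is uphill only because nothing solvates the ions in the gas phase: in a polar solvent such a ring closure runs downhill, to the ammonium salt.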